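Let us start with what is drawn on the board. In the six-membered ring of `O=c1[cH:8][cH:5][cH:1][cH:2]o1`, C2 is bonded to the ring oxygen and C8 is bonded to the ring carbonyl carbon. In `[CH2:7]=[CH:3]C(N)=O`, C3 carries the amide group and C7 is a plain methylene end. We write the step out with its labels: `O=c1o[cH:2][cH:1][cH:5][cH:8]1.NC(=O)[CH:3]=[CH2:7]>>NC(=O)[C@@H:3]1[C@H:8]2C(=O)O[C@H:2]([CH:1]=[CH:5]2)[CH2:7]1`. As drawn, from left to right, this step is a Diels-Alder reaction of a 2-pyrone with an alkene. Two bonds form, C8-C3 and C2-C7. C5-C1 rises to a double bond, and C1-C2, C5-C8 and C3-C7 drop to single bonds. In the transition state we are looking at, the carbonyl group that is free to turn is s-cis to the reacting double bond beside it.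

The forecaster judged that the pyrone ring would be a weak diene. It reasoned that the ring would lose its delocalization on the way to the transition state, so the barrier should sit clearly above that of a simple open-chain diene with the same partner. The forecaster reasoned that two new carbon-carbon single bonds at the cost of two double bonds would normally release a great deal of energy. It expected the lost delocalization and the new bridged bicyclic frame to eat into that gain.

We fix the terms: unless something else is named, an energy here is an electronic energy at ωB97M-V/def2-TZVP on geometries from B3LYP-D3(BJ)/def2-SVP in the gas phase and a barrier is counted from the separated molecules. The climb to the saddle point comes to a 15.5 kcal/mol barrier at ωB97M-V/def2-TZVP//B3LYP-D3(BJ)/def2-SVP in the gas phase, in electronic energy, above the separated molecules. On the height of that climb, the blind forecast of 23.0 kcal/mol for the barrier in electronic energy above the separated molecules at ωB97M-V/def2-TZVP//B3LYP-D3(BJ)/def2-SVP in the gas phase proved 7.5 kcal/mol too high.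

Now we work through the kinds of energy, one at a time. Next on the board goes a 17.1 kcal/mol barrier at ωB97M-V/def2-TZVP//B3LYP-D3(BJ)/def2-SVP in the gas phase, in electronic energy with zero-point energy, above the separated molecules. The enthalpy of activation is the difference in enthalpy between the saddle point and the separated molecules, which takes in the electronic energy, the zero-point energy, the thermal energy of motion and the pressure-volume term. Here we write a 16.3 kcal/mol barrier at ωB97M-V/def2-TZVP//B3LYP-D3(BJ)/def2-SVP in the gas phase, in enthalpy, above the separated molecules. For the free energy we have a 30.6 kcal/mol barrier at ωB97M-V/def2-TZVP//B3LYP-D3(BJ)/def2-SVP in the gas phase, in free energy (harmonic, 1 atm), above the separated molecules. For the same saddle point, going from electronic energy to free energy (harmonic, 1 atm) at B3LYP-D3(BJ)/def2-SVP in the gas phase raises the barrier, counted from the separated molecules, by 15.1 kcal/mol. Beside it goes a 30.9 kcal/mol barrier at ωB97M-V/def2-TZVP//B3LYP-D3(BJ)/def2-SVP in the gas phase, in free energy (low modes after Grimme, 1 atm), above the separated molecules. Turning to the standard state, we write a 28.7 kcal/mol barrier at ωB97M-V/def2-TZVP//B3LYP-D3(BJ)/def2-SVP in the gas phase, in free energy (harmonic, 1 M), above the separated molecules. Its partner is a 29.0 kcal/mol barrier at ωB97M-V/def2-TZVP//B3LYP-D3(BJ)/def2-SVP in the gas phase, in free energy (low modes after Grimme, 1 M), above the separated molecules.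

Now we keep the geometries and change the method. With the saddle point and the minima on both sides kept as optimised at B3LYP-D3(BJ)/def2-SVP, the barrier in electronic energy above the separated molecules in the gas phase comes to 11.0 kcal/mol at B3LYP-D3(BJ)/def2-SVP, 15.2 kcal/mol at B3LYP-D3(BJ)/def2-TZVP, 14.9 kcal/mol at M06-2X/def2-TZVP, 14.1 kcal/mol at ωB97X-D/def2-SVP and 15.5 kcal/mol at ωB97M-V/def2-TZVP. Taking each method in turn, in electronic energy in the gas phase, the change from B3LYP-D3(BJ)/def2-SVP to B3LYP-D3(BJ)/def2-TZVP//B3LYP-D3(BJ)/def2-SVP raises the barrier, counted from the separated molecules, by 4.2 kcal/mol. In electronic energy in the gas phase, the change from B3LYP-D3(BJ)/def2-SVP to M06-2X/def2-TZVP//B3LYP-D3(BJ)/def2-SVP raises the barrier, counted from the separated molecules, by 3.9 kcal/mol. In electronic energy in the gas phase, the change from B3LYP-D3(BJ)/def2-SVP to ωB97X-D/def2-SVP//B3LYP-D3(BJ)/def2-SVP raises the barrier, counted from the separated molecules, by 3.1 kcal/mol.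

Last we bring in the continuum models. At B3LYP-D3(BJ)/def2-SVP, in electronic energy, a conductor-like polarizable continuum model of acetonitrile in place of the gas phase raises the barrier, counted from the separated molecules, by 1.7 kcal/mol. At B3LYP-D3(BJ)/def2-SVP, in electronic energy, a conductor-like polarizable continuum model of toluene in place of the gas phase moves the barrier, counted from the separated molecules, by 0.8 kcal/mol: the two values count as about the same. At B3LYP-D3(BJ)/def2-SVP, in electronic energy, the SMD (solvation model based on density) continuum model of toluene in place of the gas phase moves the barrier, counted from the separated molecules, by 0.7 kcal/mol: the two values count as about the same.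

That leaves the place where the step leads. The step delivers a -22.6 kcal/mol reaction energy at ωB97M-V/def2-TZVP//B3LYP-D3(BJ)/def2-SVP in the gas phase, in electronic energy, between the minima at the two ends of the path. We also have a -16.2 kcal/mol reaction energy at B3LYP-D3(BJ)/def2-SVP in the gas phase, in electronic energy, between the minima at the two ends of the path. The two sides give a -30.8 kcal/mol reaction energy at ωB97M-V/def2-TZVP//B3LYP-D3(BJ)/def2-SVP in the gas phase, in electronic energy, between the separate, relaxed molecules of the two sides. The blind forecast of -17.0 kcal/mol for the reaction energy in electronic energy between the separate, relaxed molecules of the two sides at ωB97M-V/def2-TZVP//B3LYP-D3(BJ)/def2-SVP in the gas phase proved 13.8 kcal/mol too high.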